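`C[c:1]1oc(=O)[cH:2][cH:5][cH:8]1.CC(=O)[C:6]#[CH:7]`

Bonds to make: C2-C7 and C1-C6, with no bond breaking outright, in this reaction: `C[c:1]1oc(=O)[cH:2][cH:5][cH:8]1.CC(=O)[C:6]#[CH:7]>>CC(=O)[C:6]1=[CH:7][C@@H:2]2C(=O)O[C@@:1]1(C)[CH:8]=[CH:5]2`. The step drawn here, read from left to right, is a Diels-Alder reaction of a 2-pyrone with an alkyne.

The pyrone is a six-membered ring of five carbons and one oxygen, with a ring carbonyl carbon between that oxygen and C2. Its diene runs C2, C5, C8, C1 as drawn. C1 carries the methyl group and the ring oxygen, and C2 carries one hydrogen and the carbonyl carbon. In the alkyne, C6 bears the acetyl group and C7 bears one hydrogen. The new bond C1-C6 joins the methyl-bearing carbon to the acetyl-bearing one. Within the pyrone, C5-C8 rises to a double bond, while C2-C5 and C8-C1 each drop to a single bond. C7-C6, triple in the alkyne, is a double bond in the product. C1 and C2 are the bridgeheads of the product, linked by three two-atom bridges: C6 and C7, C5 and C8, and the ester unit.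

As its zero a barrier has the separated molecules; no structure was relaxed in a solvent model: each such model acts on the gas-phase geometries as they are; the level is B3LYP-D3(BJ)/def2-SVP throughout, and the kind of energy is electronic. This step has a barrier of 14.4 kcal/mol in the gas phase and one of 16.0 kcal/mol in a conductor-like polarizable continuum model of acetonitrile: the change of medium shifts the barrier by +1.6 kcal/mol. Among the steps counted for the class, 389 in all, the median of the shifts is +1.3 kcal/mol, and +0.4 kcal/mol to +2.2 kcal/mol is the span of eight in ten; this step belongs to those counted and lies within that span. Where a further step of this class comes in, add 1.3 kcal/mol to the value in the gas phase, and the result estimates that step's barrier in the conductor-like model of acetonitrile, plus or minus 0.9 kcal/mol, the farthest that the span runs from its median; no error of a continuum model is in that margin, only the spread of the shift; at 0.9 kcal/mol the margin is over half of the median's 1.3 kcal/mol: the rule says which way the barrier shifts rather than how far. On the present step 14.4 kcal/mol plus 1.3 kcal/mol comes out at 15.7 kcal/mol, beside 16.0 kcal/mol computed in the conductor-like model of acetonitrile, a distance of 0.3 kcal/mol, inside the margin; without the 1.3 kcal/mol of the rule the gap is 1.6 kcal/mol.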